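Given `C1CC[C:1]2(C1)[O:2][O:9][O:4][CH2:5]2>>[O+:4]([O-:9])=[CH2:5].C1CC[C:1](=[O:2])C1`, what happens to C5-C1, O9-O2, C5-O4 and O2-C1, and how far is the barrier of this step corrected? As drawn, from left to right, this step is a cycloreversion of a primary ozonide to a carbonyl oxide and a carbonyl compound. C5-C1 breaks and O9-O2 breaks; these are the two bonds lost, and no pair of atoms in the drawing gains a bond it lacked. C5-O4 rises to a double bond, and O2-C1 rises to a double bond.

The reactant `C1CC[C:1]2(C1)[O:2][O:9][O:4][CH2:5]2` is a spiro compound with two five-membered rings. One ring runs through C1, O2, O9, O4 and C5 in that order, with three oxygen atoms in a row. The other ring consists of C1 and four methylene carbons, and C1 is the one atom that the two rings share. C1 bears no hydrogen: its four neighbours are O2, C5 and two methylene carbons of the carbocycle. C5 is a methylene carbon, bearing two hydrogens and bonded to C1 and O4. O9 is the middle oxygen of the chain, bonded to O2 and O4 alone. Every atom of the reactant is formally neutral.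

The two breaking bonds open the oxygen-containing ring at two places and leave two fragments. The fragment of three heavy atoms is the carbonyl oxide `[O+:4]([O-:9])=[CH2:5]`: C5 still bears its two hydrogens and now has a double bond to O4, O4 carries a formal positive charge, and O9, now terminal, carries a formal negative charge. The other fragment is the carbonyl compound `C1CC[C:1](=[O:2])C1`: C1 now has a double bond to a terminal O2, and the carbocycle stands intact with C1 as its carbonyl carbon.

Counted from the reactant at its lowest located minimum; in this class one molecule passes through the saddle point; all at B3LYP-D3(BJ)/def2-SVP in the gas phase, the geometries and harmonic frequencies too. The energy that vibrations keep at absolute zero, the zero-point energy, differs between starting point and saddle point: that difference is added. The barrier goes from 19.3 kcal/mol in electronic energy to 17.5 kcal/mol with zero-point energy: by -1.8 kcal/mol. 32 reactions of the class are counted: their median correction is -2.0 kcal/mol, and four of five run from -2.3 kcal/mol to -1.8 kcal/mol. Taking 2.0 kcal/mol off the electronic barrier of each of these reactions gave the one with zero-point energy to within 0.3 kcal/mol in at least four cases in five: the margin to keep. Here: 19.3 kcal/mol less 2.0 kcal/mol leaves 17.3 kcal/mol, against 17.5 kcal/mol computed: 0.2 kcal/mol apart, inside the margin.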